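Reading this one as a synthetic chemist, I start where the forecaster started, with a drawing. It could see the structures, the bonds that change and the question being asked. It could see no number from the calculation, neither a length nor an energy. The step as drawn is `C[n:1]1[n:9][c:7](-c2ccco2)[o:6][c:5]1=O>>C[N-:1][N+:9]#[C:7]c1ccco1.O=[C:5]=[O:6]`. As drawn, from left to right, this step is a loss of carbon dioxide from a 1,3,4-oxadiazol-2(3H)-one to a nitrile imine.

The ring has five atoms: N1, N9, C7, O6 and C5. N1 carries a methyl group, C7 carries a furan ring, and C5 carries the carbonyl oxygen. C7-O6 and N1-C5 are the two ring bonds that break. C5 and O6 leave as carbon dioxide. N1, N9 and C7 stay joined as a chain, and that chain is drawn with a triple bond between N9 and C7, a negative charge on N1 and a positive charge on N9.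

The forecaster pictured the two breaking bonds as unequal. It reasoned that N1-C5 would be strong and stiff, with the lone pair of N1 shared into the carbonyl of an amide-like unit. It judged C7-O6 to be an ordinary single bond. The forecaster thought that C7 could build up triple-bond character toward N9 as that bond stretched, with the furan ring helping through conjugation. On that reasoning C7-O6 should be the more stretched of the two at the saddle point, and N1-C5 should trail it. The forecaster expected both bonds to be drawn out well past their starting lengths, and it guessed a length for each.

For the energy, the forecaster judged the ring to be stable and the nitrile imine to be a reactive, high-energy product. It concluded that the step would be uphill, and it guessed a figure for the barrier. An uphill step should have a transition state that looks more like the products than the reactant, so the forecaster judged the transition state to be late.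

Now the calculation, and the bond lengths come to hand straight away. The intact ring has C7-O6 measuring 1.36 Å at the reactant end of the path and N1-C5 measuring 1.37 Å. Moving on along the path, the computed structure has C7-O6 measuring 2.51 Å at the transition state. The forecast of 2.05 Å for C7-O6 was 0.46 Å too short. The other breaking bond comes next, with N1-C5 measuring 1.70 Å. The forecast of 1.80 Å for N1-C5 was 0.10 Å too long, which counts as a hit.

What does it cost to get there? What follows is electronic energy at ωB97M-V/def2-TZVP on geometries from B3LYP-D3(BJ)/def2-SVP in the gas phase wherever nothing else is named, with each barrier counted from the minimum at the reactant end of the path. Over the whole step the calculation has a reaction energy in electronic energy between the minima at the two ends of the path at ωB97M-V/def2-TZVP//B3LYP-D3(BJ)/def2-SVP in the gas phase that comes to 45.4 kcal/mol. The climb to the saddle point comes out as a barrier in electronic energy above the minimum at the reactant end of the path at ωB97M-V/def2-TZVP//B3LYP-D3(BJ)/def2-SVP in the gas phase that comes to 58.3 kcal/mol. The blind forecast of 40.0 kcal/mol for the barrier in electronic energy above the minimum at the reactant end of the path at ωB97M-V/def2-TZVP//B3LYP-D3(BJ)/def2-SVP in the gas phase was 18.3 kcal/mol too low.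

That leaves the look of the saddle point, and for that I turn from distances to bond orders and charges. The charges are IAO charges and the bond orders are of Wiberg's kind, in the IAO basis, at B3LYP-D3(BJ)/def2-SVP. The bond order of C7-O6 at the transition state, 0.09, is smaller than that of N1-C5, 0.58. Three other bonds of the ring are worth reading at the same point: the structure has a C7-N9 bond order of 2.08 at the transition state, a C5-O6 bond order of 1.62 and an N9-N1 bond order of 1.34. The oxygen that leaves the ring goes from -0.31 e on O6 at the reactant end of the path to -0.51 e on O6 at the transition state. How far has each breaking bond come? C7-O6 stands at 91% of its change in bond order, and N1-C5 stands at 51% of its change in bond order. The two breaking bonds have made 71% of their change in bond order on average, and the calculation assigns a synchronicity of 0.72 at the transition state. Along the path C7-O6 changes before N1-C5. On where the transition state stands along the path, the blind forecast that the transition state would be late holds: the transition state is late.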